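`Fc1ccc(C[S:4][O:5][CH2:9][C:1]#[CH:3])cc1`

Notes to self on this one, structures before anything else. S4 carries a benzyl group with a fluorine para on its ring, and its other neighbour is O5. O5 is joined to C9, a methylene carbon with two hydrogens. C9 is joined to C1, the inner carbon of a terminal alkyne, and C3 at the outer end of that alkyne bears one hydrogen. The fluorine is separated from S4 by the ring and the benzylic carbon. The step as drawn is `Fc1ccc(C[S:4][O:5][CH2:9][C:1]#[CH:3])cc1>>Fc1ccc(C[S@:4]([CH:3]=[C:1]=[CH2:9])=[O:5])cc1`.

The step drawn here, read from left to right, is a [2,3]-sigmatropic rearrangement of a propargylic sulfenate to an allenyl sulfoxide.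

Reactant and product are isomers, and neither carries a formal charge as drawn. The reacting atoms are C3, C1, C9, O5 and S4, and at the saddle point they form a ring of five atoms. One bond forms and one breaks. The new bond is C3-S4, joining the outer alkyne carbon to sulfur. C9-O5 breaks, which parts the methylene carbon from oxygen. Three further bonds change their drawn order. C1-C9, single in the reactant, rises to a double bond. O5-S4, also single as drawn, rises to a double bond. C3-C1, triple in the reactant, drops to a double bond. The benzyl group stays on S4 on both sides of the arrow, and its fluorinated ring takes no part in the bond changes as drawn. What is new in the product is an allene chain running from C3 through C1 to C9, with C9 as its methylene end, and a sulfoxide at S4. That sulfur now bears O5, the benzyl group and C3, and it is drawn with one defined configuration.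

Barriers from the reactant at its lowest located minimum, in electronic energy, in the gas phase, on geometries optimised at B3LYP-D3(BJ)/def2-SVP. From B3LYP-D3(BJ)/def2-SVP to B3LYP-D3(BJ)/def2-TZVP this step's barrier goes from 21.2 kcal/mol to 16.9 kcal/mol: by -4.3 kcal/mol. Eight of ten of the 65 steps of its class computed alike show a move between -6.0 kcal/mol and -4.3 kcal/mol, with a median of -5.2 kcal/mol: this step lies at the upper edge of that span. In eight of ten or more of these steps the class's median, added to the barrier at B3LYP-D3(BJ)/def2-SVP, gave the barrier at B3LYP-D3(BJ)/def2-TZVP to within 0.9 kcal/mol: on a next step of the class computed alike allow for that much. On this step itself 21.2 kcal/mol with the median added gives 16.0 kcal/mol, 0.9 kcal/mol from the 16.9 kcal/mol at B3LYP-D3(BJ)/def2-TZVP: within that allowance; without the median added the miss is 4.3 kcal/mol; this step is itself among the 65 steps counted.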